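We start with a chain of rings on the board: a cyclohexane is joined through an amide carbonyl to the nitrogen of a piperidine, and the far carbon of that piperidine is bonded to a nitrogen of a piperazine. The other piperazine nitrogen is acylated by a carbonyl on a pyridine, and the pyridine carries a phenyl ring on each carbon beside its nitrogen.

`c1c(cc(nc1-c1ccccc1)-c1ccccc1)C(=O)N1CCN(C2CCN(CC2)[C:5](=O)[C@H:7]2[CH2:1][CH2:3][C@H:8]([O:4]C)[CH2:2][CH2:6]2)CC1`

The moving part is the cyclohexane, C8-C3-C1-C7-C6-C2, with the methoxy oxygen O4 bonded to C8 and the amide carbon C5 bonded to C7, at opposite ends of the ring. The step is a cyclohexane ring moving out of its chair. We follow that ring alone, and the chain beyond C5 travels with it. Both geometries and energies were produced by OrbMol v2 (a neural network potential). O4 on C8 is equatorial and C5 on C7 is equatorial in the starting chair. A chair lies at the start and a twist-boat at the end.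

Looking only at the drawing, the forecaster reasoned that with both ring substituents comfortably placed there was no axial crowding to relieve, so leaving the chair bought no strain release and the cost should stay close to that of bare cyclohexane. The forecaster placed the barrier at the half-chair-like passage, where ring atoms approach a plane and neighbouring bonds are forced towards eclipsing. The forecaster added a little torsional cost at C7 and C8, where each substituent had to eclipse ring hydrogens as the ring flattened. The amide's bulk lay far off along the piperidine and piperazine chain and could rotate away, and the methoxy group was small and flexible, so the forecaster judged that addition to be only a trifle. For the twist-boat, the forecaster assumed the familiar penalty of residual eclipsing and flagpole-type contacts. With C7 and C8 at opposite ends of the ring, the forecaster reckoned that a twist could keep both groups roughly pseudo-equatorial, leaving little extra penalty. The forecaster also judged the polar attraction between O4 and the amide to be weak and treated the remote phenyl-bearing pyridine as a spectator.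

Now we turn to the calculation. The scale is gas-phase electronic energy, from the first minimum. The path climbs over a 10.6 kcal/mol barrier. The barrier is that of one initial conformer. The end lies 7.2 kcal/mol above the start, and we count 3.4 kcal/mol for the reverse step. The ring's puckering amplitude moves from 0.58 Å through 0.59 Å in the transition structure to 0.76 Å. The potential approximates ωB97M-V/def2-TZVPD. The forecast of 11.0 kcal/mol for the barrier ended up 0.4 kcal/mol too high. For end minus start the guess was 6.0 kcal/mol, 1.2 kcal/mol too low. Other ways out of this chair, and the other chair, were not computed.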